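The bonds at stake in `O=[C:4]1[CH2:3][C@H:8](c2ccc(C(F)(F)F)cc2)[O:7]1>>O=[C:4]=[CH2:3].FC(F)(F)c1ccc([CH:8]=[O:7])cc1` are four: C3-C8 and O7-C4 break, while C3-C4 and C8-O7 each rise to a double bond. As drawn, from left to right, this step is a [2+2] cycloreversion of a beta-lactone to a ketene and a carbonyl compound.

The reactant `O=[C:4]1[CH2:3][C@H:8](c2ccc(C(F)(F)F)cc2)[O:7]1` is a lactone, a cyclic ester whose ring holds four atoms and whose one substituent beyond hydrogen and the carbonyl oxygen is an aryl group. Read around that ring, the atoms run C4, C3, C8, O7 and back to C4. C4 is the carbonyl carbon of the ester: it carries the exocyclic oxygen and is bonded to the ring oxygen O7 and to the methylene carbon C3. C3 bears two hydrogens and stands between C4 and C8. C8 is the one stereocentre of the molecule; it bears a hydrogen and a phenyl ring, and that phenyl ring carries a trifluoromethyl group in the para position. O7 bears nothing beyond its two ring neighbours, C4 and C8.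

The two breaking bonds lie on opposite sides of the ring. Cutting C3-C8 and O7-C4 separates the pair C3 and C4 from the pair C8 and O7. C3 and C4 keep the exocyclic oxygen and become the ketene `[CH2:3]=[C:4]=O`: C3 is its methylene end, with both its hydrogens, and C4 is its central carbon, double-bonded to C3 and to that oxygen. C8 and O7 become the carbonyl group of the aldehyde `[O:7]=[CH:8]c1ccc(C(F)(F)F)cc1`: C8 keeps its hydrogen and the substituted phenyl ring, and O7, once the ring oxygen, is the carbonyl oxygen. The trifluoromethyl group leaves the step on the aldehyde, in the para position as before. The ketene carries hydrogens alone at its methylene end. The stereocentre at C8 is gone in the products as drawn. One molecule enters the step and two leave it.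

At B3LYP-D3(BJ)/def2-SVP in the gas phase: electronic energies, counted from the minimum at the reactant end of the path; a bond's progress is the share made of its change in Wiberg bond order between the path's two ends. This step's barrier is 46.8 kcal/mol and its reaction energy +21.2 kcal/mol. The saddle point in numbers: C3-C8 2.42 Å (bond order 0.31) and O7-C4 1.62 Å (bond order 0.60). 55%: so far, on the mean, the two breaking bonds have come at the saddle point; over 143 steps of the class, computed alike, the median is 62%, and the middle eight tenths run from 55% to 68%: this step lies at the lower edge of that span, within a point of its end. Halved at the median of their reaction energies, +25.4 kcal/mol, these steps show a median of 57% at the saddle points of the less uphill half and of 65% in the other half: in this class the bonds have come less far at the saddle points of the less uphill steps; this step is of the less uphill half. Beside two other classes computed alike, from the most downhill on, each with its median reaction energy and the median of how far the bonds have come at its saddle points: a 1,3-dipolar cycloaddition of an azomethine imine to an alkene, 120 steps: -37.5 kcal/mol, 31%; a transfer of two hydrogens from an amine borane to an imine, 36 steps: -19.1 kcal/mol, 38%; this step's class, 143 steps: +25.4 kcal/mol, 62%. Within 7 points of the median of this step's class: there lie eight of ten or more of its steps, and so much a next step of the class has to allow for; less far the less uphill that next step is. This step's barrier is better taken from ωB97M-V/def2-TZVP, which on the same geometries gives 54.2 kcal/mol.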